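`CC(C)C/[CH:8]=[CH:7]/[CH2:6][SiH:1](C)C>>CC(C)C[C@H:8]([CH:7]=[CH2:6])[SiH:1](C)C`

`C[SiH:1](C)[CH2:6]/[CH:7]=[CH:8]/c1ccc([N+](=O)[O-])cc1>>C[SiH:1](C)[C@@H:8](c1ccc([N+](=O)[O-])cc1)[CH:7]=[CH2:6]`

The two reactions shown share their class: either one, taken from left to right as drawn, is a 1,3-silyl shift of an allylsilane.

The isobutyl member and the 4-nitrophenyl member share one reacting core: a silicon atom, Si1, with two methyl groups and one hydrogen, and a chain of three carbons, C6, C7 and C8. On the left-hand side of each reaction, Si1 is bonded to the methylene carbon C6, and a double bond joins C7 and C8. On the right-hand side stands an isomer in which Si1 is bonded to C8, and C6 is the terminal methylene carbon of a double bond to C7. Si1-C8 is the new bond of the right-hand side, and Si1-C6 is lost. C6-C7 rises to a double bond, and C7-C8 drops to a single bond. C8 changes from an alkene carbon into a stereocentre bearing Si1, C7, a hydrogen and the varied group. That group is the one difference between the two reactions. In the isobutyl member it is an isobutyl group, bound to C8 through its methylene carbon. In the 4-nitrophenyl member it is a 4-nitrophenyl group, bound to C8 through a ring carbon, with the nitro group on the opposite ring carbon. On both sides of each reaction the group sits on C8, an atom whose bonds change.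

Reaction energies are ranked with their signs, the more negative being the lower, and not ranked at 1.0 kcal/mol or less apart; both reaction energies are defined alike: the difference between the reactant and the product, each at its lowest located minimum, with the left-hand side subtracted; the reaction energies compared are electronic ones, from the single level B3LYP-D3(BJ)/def2-SVP; the four numbers rest on the structures optimised in the gas phase.

The reaction energies in the gas phase are 3.2 kcal/mol (the isobutyl member) and 5.5 kcal/mol (the 4-nitrophenyl member); the isobutyl member's reaction energy is the lower of the two, by 2.3 kcal/mol.

Taken in a conductor-like polarizable continuum model of toluene, the reaction energy is 3.2 kcal/mol in the isobutyl member's case and 5.6 kcal/mol in the 4-nitrophenyl member's: the isobutyl member is lower in reaction energy by 2.4 kcal/mol.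

The 4-nitrophenyl member's reaction energy less the isobutyl member's equals the energy of an exchange on paper, in which the 4-nitrophenyl member's reaction runs forwards and the isobutyl member's backwards.

As the medium changes, the isobutyl member's reaction energy shifts by 0.0 kcal/mol, the 4-nitrophenyl member's by +0.1 kcal/mol; the difference reads +2.3 kcal/mol in the gas phase and +2.4 kcal/mol in the conductor-like model of toluene and so changes by 0.1 kcal/mol.

In this class, where 241 pairs of 183 reactions are counted, a pair's difference changes by a median of 0.1 kcal/mol, against 0.1 kcal/mol for a reaction energy alone, both as sizes; in eight pairs out of ten the change is 0.3 kcal/mol or less; a lower member can be named in the gas phase in 133 pairs: in the conductor-like model of toluene the same member is lower in 127, the other in none, and the call is too close in 6; this pair was itself counted.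

Looking ahead to the next pair of this class, the difference in the gas phase serves as the estimate in the conductor-like model of toluene, to within 0.3 kcal/mol eight times out of ten; of the 133 ranked pairs the ranking survives in 127; single reaction energies are shifted no more than differences in this class: 0.1 kcal/mol against 0.1 kcal/mol in the median; whether the continuum model is right in itself, these counts do not say.

In this pair the difference changes by 0.1 kcal/mol, within the rule's 0.3 kcal/mol; in the gas phase as in the conductor-like model of toluene, the lower reaction energy belongs to the isobutyl member.

How often such an estimate holds was counted on some computed cases of the class; for further cases it may hold less often.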